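At the reactant end of the path, before any bond has started to change, two separate molecules face each other, and the reaction as drawn is `FC(F)(F)c1cccc([C:4]([CH:7]=[C:3]=[O:10])=[O:1])c1.CO[C:6]#[CH:5]>>CO[c:6]1[o:1][c:4](-c2cccc(C(F)(F)F)c2)[cH:7][c:3](=[O:10])[cH:5]1`.

As drawn, from left to right, this step is a [4+2] cycloaddition of an alpha-oxoketene with an alkyne to a 4H-pyran-4-one.

What does the left-hand molecule contain? Its reacting atoms form a chain of five: O10, C3, C7, C4, O1. O10 is double-bonded to C3, and C3 is double-bonded to C7: this is the ketene unit. C7 carries one hydrogen and is joined by a single bond to C4. C4 is a carbonyl carbon, double-bonded to O1. Its remaining substituent is a phenyl ring with a trifluoromethyl group in the meta position.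

What does the alkyne contain? It has two reacting atoms, C5 and C6, joined by a triple bond. C5 carries one hydrogen. C6 carries a methoxy group, attached through its oxygen.

Which bonds join the two molecules? Two bonds form, and none breaks. O1-C6 forms between the carbonyl oxygen and the alkyne carbon with the methoxy group. C3-C5 forms between the ketene carbon that bears O10 and the alkyne carbon with the hydrogen.

What becomes of the bonds already present? O1-C4 drops to a single bond. C4-C7 rises to a double bond. C7-C3 drops to a single bond. C6-C5 goes from a triple bond to a double bond. In the product, C3 bears O10 as a carbonyl oxygen.

What does the product look like? It is a ring of six atoms. Going round it, the sequence is O1, C4, C7, C3, C5, C6, and back to O1. O1 is now the ring oxygen, with a carbon on each side.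

Which groups stand at the reacting atoms? O1 has no substituent of its own, and its neighbour C4 carries the substituted phenyl ring. C6 carries the methoxy group, and C5 carries its hydrogen. C3 bears O10, and its neighbour C7 carries a hydrogen.

A bond's progress is the share made of its change in Wiberg bond order from end to end of the path; the energies, electronic, in the gas phase, at B3LYP-D3(BJ)/def2-SVP, count from the complex of the two partners. The step has a barrier of 9.0 kcal/mol and a reaction energy of -67.3 kcal/mol. The saddle point has O1-C6 at 2.67 Å (bond order 0.02) and C3-C5 at 2.11 Å (bond order 0.30).

The 102 steps of its class, computed alike, have a median of 24% for how far the two forming bonds have come at the saddle point, and eight of ten lie between 15% and 27%; here it is 15% on the mean: this step lies at the lower edge of that span, within a point of its end. Halved at the median of their reaction energies, -58.8 kcal/mol, these steps show a median of 21% at the saddle points of the more downhill half and of 26% in the other half: in this class the bonds have come less far at the saddle points of the more downhill steps; this step is of the more downhill half. Its class beside two others computed alike, in the order of their median reaction energies; each gives that median and the median of how far the bonds have come at the saddle points: this step's own class, 102 steps: -58.8 kcal/mol, 24%; 124 steps of the kind a transfer of two hydrogens from formic acid to a carbonyl group, drawn as one step: -17.4 kcal/mol, 42%; 51 steps of the kind a ring opening of an aziridine to an azomethine ylide: -1.2 kcal/mol, 58%. Over the steps of this step's class the bond in O1-C6's place is the further along at the saddle point in 0 of every 100, the one in C3-C5's place in 81; in 19 the two are level or no call can be made; in this step C3-C5 is the further along. On a next step of this step's class allow for 9 points to either side of the class's median: eight of ten or more of its steps lie within that; less far the more downhill that next step is. At the more reliable ωB97M-V/def2-TZVP the median reaction energy for the ring opening of an aziridine to an azomethine ylide would be about +7 kcal/mol in place of -1.2 kcal/mol, so over half of the steps counted for it are uphill, not downhill.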